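Exam question: trace the step `COC(=O)[C:10]1=[CH:3][C@H:11]2[C:7](=O)[O:1][C@@H:4]1[C:8](C=O)=[C:6]2C>>COC(=O)[c:10]1[cH:3][cH:11][c:6](C)[c:8](C=O)[cH:4]1.O=[C:7]=[O:1]` along its path and state its barrier.

Two bonds have to break, C11-C7 and C4-O1, and no pair of atoms that is still unconnected in the reactant has to be joined. The reactant is a bicycle built on a six-membered carbon ring. Going round that ring from C10, one meets C3, C11, C6, C8 and C4, and then C10 again. The drawn double bonds of the ring are C3-C10 and C6-C8. A bridge runs across the ring: C7, which bears a carbonyl oxygen, is bound to C11, and O1 is bound to C4 and to C7. Each of C4 and C11 carries one hydrogen. C4 has the neighbours O1, C10 and C8, and C11 has the neighbours C7, C3 and C6. The ester group on C10, the formyl group on C8 and the methyl group on C6 stay on their carbons in the reactant and in the product alike. Once the two bonds are gone, the bridge leaves as carbon dioxide, `O=C=O`, and the six-membered ring becomes the benzene ring of `COC(=O)c1ccc(C)c(C=O)c1`.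

As drawn, from left to right, this step is a retro-Diels-Alder loss of carbon dioxide from the bicyclic adduct of a 2-pyrone and an alkyne. The path runs in one stage.

Two conventions apply to everything below. Barriers are counted from the minimum at the reactant end of the path; unless something else is named they are given in electronic energy, in the gas phase, at B3LYP-D3(BJ)/def2-SVP. The bond orders are of Wiberg's kind, in the IAO basis.

In carbon dioxide, C7 is joined to O1 and to the carbonyl oxygen, so O1-C7 rises to a double bond. The atoms to look at on the climb are the two bridgeheads, C4 and C11, with their links to O1 and C7. 23% into the stretch of the path in which the bonds change, the electronic energy at B3LYP-D3(BJ)/def2-SVP in the gas phase stands at 12.1 kcal/mol above the minimum at the reactant end of the path; C11-C7 is 1.69 Å long (bond order 0.73), C4-O1 is 1.79 Å long (0.62).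

Where does the transition state lie? The transition state lies at 35% of the stretch of the path in which the bonds change.

How high is the barrier? The calculation finds a barrier in electronic energy above the minimum at the reactant end of the path at B3LYP-D3(BJ)/def2-SVP in the gas phase that comes to 14.1 kcal/mol. Beside it stands a barrier in electronic energy above the minimum at the reactant end of the path at ωB97M-V/def2-TZVP//B3LYP-D3(BJ)/def2-SVP in the gas phase that comes to 18.3 kcal/mol.

How far have the bond changes come at the transition state? Judged by how far the bond changes have come at the transition state, 40% on average (under 40% early, over 60% late), the transition state is central; the per cent of the stretch says where it lies on the way, which is another measure.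

On the descent, the same two pairs of atoms are the ones to read again, C4 with O1 and C11 with C7. 97% into the stretch of the path in which the bonds change, the electronic energy at B3LYP-D3(BJ)/def2-SVP in the gas phase stands at 22.2 kcal/mol below the minimum at the reactant end of the path; C11-C7 is 2.39 Å long (bond order 0.07), C4-O1 is 2.34 Å long (0.03). At 97% of that stretch the path is not yet at its end: the energy there lies 28.2 kcal/mol above the minimum at the product end of the path. The step as a whole comes with a -50.4 kcal/mol reaction energy in electronic energy between the minima at the two ends of the path at B3LYP-D3(BJ)/def2-SVP in the gas phase.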